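`Cc1onc(-c2ccccc2)c1C(=O)N[C@@H]1C(=O)N2[C@@H]1[S@@+]([O-])C(C)(C)[CH:5]2.[CH:6](=[CH2:2])C#N`

Bonds to sort out here are C5-C2 and C2-C6, in this step: `Cc1onc(-c2ccccc2)c1C(=O)N[C@@H]1C(=O)N2[C@@H]1[S@@+]([O-])C(C)(C)[CH:5]2.[CH:6](=[CH2:2])C#N>>Cc1onc(-c2ccccc2)c1C(=O)N[C@@H]1C(=O)N2[C@@H]1[S@@+]([O-])C(C)(C)[C@@H:5]2[CH2:2][CH:6]C#N`. C5-C2 forms, between the radical carbon C5 of the substrate and the methylene end C2 of the acrylonitrile. C2-C6 turns into a single bond. Nothing breaks as drawn.

In kind, the step is an addition of a carbon radical to an alkene that bears an acceptor group.

Neighbours, read off the drawing: C5 carries one hydrogen and is part of a five-membered ring, bonded to the ring nitrogen and to the carbon with the two methyl groups. That ring also holds the sulfur with its oxygen, and it shares an edge with a four-membered ring that holds the amide carbonyl. C2 carries two hydrogens and no other group. C6 carries one hydrogen and the cyano group, and in the product the unpaired electron is drawn on C6, next to that cyano group.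

Questions for the saddle point: how far apart are C5 and C2 there, and how far has C2-C6 stretched? For reference, the alkene bond of the acrylonitrile shows C2-C6 measuring 1.33 Å at the reactant end. The computed geometry has C5-C2 at 2.25 Å at the saddle and C2-C6 measuring 1.36 Å at the transition state. On the other side of the step, the optimised structure has C5-C2 measuring 1.53 Å at the product end and C2-C6 measuring 1.49 Å at the product end of the path.

How high is the climb, and where does the step come out? For the energies, the zero is the complex of the two partners, in gas-phase electronic energy. The source of the geometries and energies is a neural network potential, OrbMol v2. This step has a barrier that comes to 9.2 kcal/mol. Its energy balance is a reaction energy that comes to -20.8 kcal/mol between the minima at either end. The barrier counts from one conformer and arrangement of the partners, and a lower one may exist. The potential was built to copy ωB97M-V/def2-TZVPD.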